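Let us start, as always, with what the drawings show. One partner is `CN(C)C(=O)[CH:2]=[N+:4]=[N-:5]`. Look at C2: it carries one hydrogen, it sits next to the carbonyl carbon of a dimethylamide group, and it is doubly bonded to N4, which bears the formal positive charge. N5 at the end of the chain bears the formal negative charge. The other partner is `FC(F)(F)[C:8]#[CH:7]`, an alkyne. What sits on its two carbons? C7 has only a hydrogen, and C8 holds the trifluoromethyl group.

Now look at the product, `CN(C)C(=O)[C@@H:2]1[N:4]=[N:5][C:8](C(F)(F)F)=[CH:7]1`. You find a ring of five atoms there, made of C2, N4, N5, C8 and C7. Which bonds are new? C2-C7 forms, and N5-C8 forms. The carbon with the amide group is thus joined to the hydrogen-bearing end of the alkyne, and the terminal nitrogen to the carbon with the trifluoromethyl group. Inside the partners the drawings change too. C2-N4 drops to a single bond. C7-C8, drawn triple in the alkyne, is drawn double in the ring. At the transition state the reacting atoms form a ring of five atoms, and the amide carbonyl group is turned s-trans to the reacting C2-N4 double bond.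

That leaves you with questions which the drawings do not answer. How high is the barrier? Where on the path does the transition state lie? Do the bond changes come in one stage or in several? And how far apart are the atoms of the two new bonds at the points we visit?

Two conventions before we walk the path. For the energies, the level is B3LYP-D3(BJ)/def2-SVP in the gas phase and the energies are given in electronic energy, unless something else is named; a barrier is counted from the complex of the two partners. For the bonds, bond orders are Wiberg bond orders in the IAO basis.

Begin at the reactant end and keep your eye on the two gaps, C2 to C7 and N5 to C8. In the calculation, at 2% of the stretch of the path in which the bonds change the electronic energy at B3LYP-D3(BJ)/def2-SVP in the gas phase is 10.0 kcal/mol above the complex of the two partners, with C2-C7 at 2.57 Å (bond order 0.07), N5-C8 at 2.60 Å (0.05).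

How high does the energy go? The computed path shows a barrier of 17.4 kcal/mol in electronic energy above the complex of the two partners at B3LYP-D3(BJ)/def2-SVP in the gas phase. A second treatment on the same geometries yields a barrier of 18.9 kcal/mol in electronic energy above the complex of the two partners at ωB97M-V/def2-TZVP//B3LYP-D3(BJ)/def2-SVP in the gas phase.

Where does that summit stand? On the computed path, the transition state comes at 32% of the stretch of the path in which the bonds change. What does that say about its character? Here judged by how far the bond changes have come, the transition state is early.

Next, the question of stages. Along the path the bonds change in one stage. You can also ask for each new bond where it reaches its midpoint. For the carbon-carbon bond, C2-C7 is half changed at 44% of the stretch of the path in which the bonds change. For the nitrogen-carbon bond, N5-C8 is half changed at 56% of that stretch.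

Now move on toward the product end. Look again at the same two distances and their bond orders, and at where the energy stands relative to the complex. Toward the ring, at 75% of the stretch of the path in which the bonds change the electronic energy at B3LYP-D3(BJ)/def2-SVP in the gas phase is 12.2 kcal/mol below the complex of the two partners, with C2-C7 at 1.66 Å (bond order 0.90), N5-C8 at 1.88 Å (0.75).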